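In `C/[CH:6]=[N+:3](/N)[CH2-:8].C[CH3:2]>>C[CH2:6][N:3](N)[CH2:8][CH2:2]C` two bonds form and one breaks: C8-C2 and C6-H2 are the new bonds, and C2-H2 is lost. C2 is a carbon of ethane, and H2 is one of its hydrogens. The other partner has a formal positive charge on N3, which carries an amino group, and a formal negative charge on the methylene carbon C8. C6 carries a methyl group and is drawn with a double bond to N3. Ethane is thus split across the two carbon ends of this unit: H2 ends up bonded to C6, and C2, with its methyl group, ends up bonded to C8. C6-N3 drops to a single bond. In the product N3 carries the amino group, an ethyl group built on C6 and a propyl group attached through C8. At the saddle point the reacting atoms form a ring of five atoms: C2, H2, C6, N3 and C8.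

That saddle point and the minima on both sides were optimised at B3LYP-D3(BJ)/def2-SVP in the gas phase. Every other level below is a single point on those geometries. How high is the barrier at the geometry's own level? What does passing to B3LYP/def2-SVP do to it? What do M06-2X/def2-TZVP and ωB97M-V/def2-TZVP do, where functional and basis set both differ from those of the geometry's level? Does every one of these levels shift the barrier the same way, and by how much?

The level is B3LYP-D3(BJ)/def2-SVP in the gas phase and the energies are given in electronic energy, unless something else is named; a barrier is counted from the separated molecules. The shifts come first. For the level that keeps the basis set of the geometry's level, set against B3LYP-D3(BJ)/def2-SVP, B3LYP/def2-SVP//B3LYP-D3(BJ)/def2-SVP raises the barrier, counted from the separated molecules, by 5.8 kcal/mol, both in electronic energy in the gas phase. Turning to the first of the two levels with another functional and another basis set, set against B3LYP-D3(BJ)/def2-SVP, M06-2X/def2-TZVP//B3LYP-D3(BJ)/def2-SVP raises the barrier, counted from the separated molecules, by 4.7 kcal/mol, both in electronic energy in the gas phase. For the second of those two levels, set against B3LYP-D3(BJ)/def2-SVP, ωB97M-V/def2-TZVP//B3LYP-D3(BJ)/def2-SVP raises the barrier, counted from the separated molecules, by 3.7 kcal/mol, both in electronic energy in the gas phase.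

The barriers themselves come last, with the geometry's own level at the head and the others in the same order. Keeping the structures of the saddle point and of the minima on both sides as B3LYP-D3(BJ)/def2-SVP gave them, the barrier in electronic energy above the separated molecules in the gas phase is 35.7 kcal/mol at B3LYP-D3(BJ)/def2-SVP, 41.5 kcal/mol at B3LYP/def2-SVP, 40.4 kcal/mol at M06-2X/def2-TZVP and 39.4 kcal/mol at ωB97M-V/def2-TZVP.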